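Question: how high is the barrier for the addition of `N#C[C:8]#[N+:5][O-:3]` to `[CH2:9]=[C:6](Br)C=O`, and what does that number depend on?

Start with the structures as drawn. In the first molecule C8 carries a cyano group and is joined to N5, which bears a formal positive charge; O3 on N5 bears the negative one. In the second molecule C6 carries a bromine atom and a formyl group, while C9 is an unsubstituted methylene end. The product `N#C[C:8]1=[N:5][O:3][C@:6](Br)(C=O)[CH2:9]1` contains a five-membered ring. To reach it, C8-C9 forms and O3-C6 forms. C8-N5 drops to a double bond, and C9-C6 drops to a single bond. C6 ends up with four substituents other than hydrogen.

The forecaster reasoned that the cyano group makes the first partner electron-poor. It reasoned that bromine and formyl do the same to the alkene, so that neither electronic pairing should be strongly favourable. The barrier was therefore expected to lie somewhat above that for a simple terminal alkene. The forecaster thought that gathering two groups on C6 would add a further cost. For the reaction energy the forecaster expected a strongly negative value, since two pi bonds would be traded for two sigma bonds. It reasoned that the lost conjugation of the formyl group with the alkene would take some of this back, and that the cyano group next to the new double bond would return a part.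

Now the energies need a convention: the level is ωB97M-V/def2-TZVP//B3LYP-D3(BJ)/def2-SVP in the gas phase and the energies are given in electronic energy, unless something else is named; a barrier is counted from the separated molecules. For the saddle point, with its ring of five reacting atoms and with the formyl group s-cis to the reacting C9-C6 double bond, the calculation finds a 12.0 kcal/mol barrier in electronic energy above the separated molecules at ωB97M-V/def2-TZVP//B3LYP-D3(BJ)/def2-SVP in the gas phase. The blind forecast of 12.0 kcal/mol for the barrier in electronic energy above the separated molecules at ωB97M-V/def2-TZVP//B3LYP-D3(BJ)/def2-SVP in the gas phase is exactly the calculated value and counts as a hit. The energy of the whole step is a reaction energy in electronic energy between the separate, relaxed molecules of the two sides at ωB97M-V/def2-TZVP//B3LYP-D3(BJ)/def2-SVP in the gas phase that comes to -50.4 kcal/mol. On this second quantity, the blind forecast of -44.0 kcal/mol for the reaction energy in electronic energy between the separate, relaxed molecules of the two sides at ωB97M-V/def2-TZVP//B3LYP-D3(BJ)/def2-SVP in the gas phase lies 6.4 kcal/mol over the calculated value.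

The starting point of the count comes next. The two partners form a complex, and from there the same saddle point stands as a 15.0 kcal/mol barrier in electronic energy above the complex of the two partners at ωB97M-V/def2-TZVP//B3LYP-D3(BJ)/def2-SVP in the gas phase. At the geometry's own level, counted from the complex of the two partners the barrier in electronic energy at B3LYP-D3(BJ)/def2-SVP in the gas phase is 4.7 kcal/mol higher than counted from the separated molecules. One caution: in a basis of this size each partner borrows the other's basis functions once the two are close, which lowers the complex and the transition state by a few kcal/mol against the separated molecules (basis-set superposition).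

Then the level of theory: with the saddle point and the minima on both sides kept as optimised at B3LYP-D3(BJ)/def2-SVP, the barrier in electronic energy above the separated molecules in the gas phase comes to 7.6 kcal/mol at B3LYP-D3(BJ)/def2-SVP, 10.1 kcal/mol at B3LYP-D3(BJ)/def2-TZVP, 14.9 kcal/mol at M06-2X/def2-TZVP, 7.8 kcal/mol at PBE0-D3(BJ)/def2-SVP and 12.0 kcal/mol at ωB97M-V/def2-TZVP. Taken one at a time, set against B3LYP-D3(BJ)/def2-SVP, B3LYP-D3(BJ)/def2-TZVP//B3LYP-D3(BJ)/def2-SVP raises the barrier, counted from the separated molecules, by 2.4 kcal/mol, both in electronic energy in the gas phase. For the next functional, set against B3LYP-D3(BJ)/def2-SVP, M06-2X/def2-TZVP//B3LYP-D3(BJ)/def2-SVP raises the barrier, counted from the separated molecules, by 7.3 kcal/mol, both in electronic energy in the gas phase. Finally, set against B3LYP-D3(BJ)/def2-SVP, PBE0-D3(BJ)/def2-SVP//B3LYP-D3(BJ)/def2-SVP moves the barrier, counted from the separated molecules, by 0.2 kcal/mol, which counts as about the same, both in electronic energy in the gas phase.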